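`Clc1ccccc1[C:3]1=[CH:6][CH2:4]O[CH2:7]1>>Clc1ccccc1-[c:3]1[cH:6][cH:4]o[cH:7]1.[H][H]`

`Cl[C:3]1=[CH:6][CH2:4]O[CH2:7]1>>Cl[c:3]1[cH:6][cH:4]o[cH:7]1.[H][H]`

Taken from left to right as drawn, the one reaction is a loss of dihydrogen from a five-membered ring (a 1,4-elimination across the ring) and so is the other.

Between the two structures one thing changes: the 2-chlorophenyl member has a 2-chlorophenyl group on C3 where the chloro member has a chlorine atom. In the 2-chlorophenyl group, the chlorine stands on the ring carbon next to the one attached to C3. The left-hand side of each reaction holds one molecule, a five-membered ring of C3, C6, C4, C7 and one oxygen atom, with a double bond between C3 and C6. C4 and C7 are the two methylene carbons bonded to the oxygen. The right-hand side holds two molecules: dihydrogen and the ring, in which C4 and C7 each bear one hydrogen. In both members, H4-H7 forms, while H4-C4 and C7-H7 break. C4-C6 rises to a double bond, C3-C7 rises to a double bond, and C6-C3 drops to a single bond. On each side the group stands on C3, an end of both C3-C7 and C6-C3. C3 is directly bonded to C7, which carries H7 on the left-hand side. C6 separates C3 from C4, which carries H4 on the left-hand side.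

For both members the reaction energy is taken between the separate, relaxed molecules of the two sides, right-hand side less left-hand side; reaction energies are ranked with their signs, the more negative being the lower, and not ranked at 1.0 kcal/mol or less apart; structures are not part of the comparison: reactants and products are those optimised at B3LYP-D3(BJ)/def2-SVP for both levels; only the level changes; the reaction energies stay electronic and in the gas phase.

At B3LYP-D3(BJ)/def2-SVP the 2-chlorophenyl member shows a reaction energy of 12.8 kcal/mol, the chloro member one of 15.1 kcal/mol: the 2-chlorophenyl member is lower in reaction energy by 2.3 kcal/mol.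

At B3LYP-D3(BJ)/def2-TZVP, 12.3 kcal/mol is computed as the reaction energy of the 2-chlorophenyl member, 14.8 kcal/mol as that of the chloro member; the 2-chlorophenyl member's reaction energy is the lower of the two, by 2.5 kcal/mol.

The difference, the chloro member's reaction energy less the 2-chlorophenyl member's, is what a formal exchange would cost or give: the chloro member's reaction forwards together with the 2-chlorophenyl member's backwards.

From B3LYP-D3(BJ)/def2-SVP to B3LYP-D3(BJ)/def2-TZVP, -0.5 kcal/mol is the shift of the 2-chlorophenyl member's reaction energy and -0.3 kcal/mol that of the chloro member's; with its sign, the difference is +2.3 kcal/mol before and +2.5 kcal/mol after the change, 0.2 kcal/mol apart.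

For 213 pairs from 178 reactions of the class, 0.1 kcal/mol is the median size of a difference's change, 1.0 kcal/mol that of a reaction energy's shift; in eight pairs out of ten the change is 0.2 kcal/mol or less; for the 88 pairs that can be ranked at B3LYP-D3(BJ)/def2-SVP, the ranking at B3LYP-D3(BJ)/def2-TZVP is the same in 85, reversed in none and too close to call in 3; this pair was itself counted.

Looking ahead to the next pair of this class, carry the difference at B3LYP-D3(BJ)/def2-SVP over unchanged; eight times out of ten the difference at B3LYP-D3(BJ)/def2-TZVP lies within 0.2 kcal/mol of that; in 85 of the 88 ranked pairs the lower member stays the same; for a single reaction energy the median shift is 1.0 kcal/mol, two times the difference's 0.1 kcal/mol or more; what is measured is the change of level, not the error of either level.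

This pair's own difference changes by 0.2 kcal/mol between the two settings, within the rule's 0.2 kcal/mol; at B3LYP-D3(BJ)/def2-SVP as at B3LYP-D3(BJ)/def2-TZVP, the lower reaction energy belongs to the 2-chlorophenyl member.

How often such an estimate holds was counted on some computed cases of the class; for further cases it may hold less often.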